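I begin with the drawing: `C[Si](C)(C)Oc1cccc[c:1]1[N+:7]#[C-:8]>>C[Si](C)(C)Oc1cccc[c:1]1[C:8]#[N:7]`. C1 is a carbon of a benzene ring. On the left it carries N7, and N7 is triple-bonded to C8, with a formal plus on N7 and a formal minus on C8. The ring carbon next to C1 carries an oxygen, and that oxygen carries a trimethylsilyl group. On the right C1 carries C8, and C8 is triple-bonded to N7, with no formal charge on either atom.

The step drawn here, read from left to right, is a rearrangement of an isocyanide to a nitrile.

So I write down what changes. C1-C8 forms. C1-N7 breaks. The oxygen and its trimethylsilyl group keep their bonds as drawn. C8 and N7 stay joined to each other.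

This step has one saddle point, and I work with that one alone. It was optimised at B3LYP-D3(BJ)/def2-SVP, and so were the minima on both sides. Every other level is a single point on those same geometries.

Now I ask my questions. How high is the barrier at the level of the geometry? What does each change of level do to that barrier? And what reaction energy belongs to each level?

Energies are given in electronic energy at B3LYP-D3(BJ)/def2-SVP in the gas phase, unless something else is named, and a barrier is counted from the reactant at its lowest located minimum.

I start with the shifts the calculation gives, one level at a time. For the first change of level, in electronic energy in the gas phase, the change from B3LYP-D3(BJ)/def2-SVP to B3LYP-D3(BJ)/6-31G(d)//B3LYP-D3(BJ)/def2-SVP lowers the barrier, counted from the reactant at its lowest located minimum, by 2.6 kcal/mol. Next, in electronic energy in the gas phase, the change from B3LYP-D3(BJ)/def2-SVP to M06-2X/def2-TZVP//B3LYP-D3(BJ)/def2-SVP lowers the barrier, counted from the reactant at its lowest located minimum, by 3.4 kcal/mol. Then, in electronic energy in the gas phase, the change from B3LYP-D3(BJ)/def2-SVP to PBE0-D3(BJ)/def2-TZVP//B3LYP-D3(BJ)/def2-SVP lowers the barrier, counted from the reactant at its lowest located minimum, by 3.6 kcal/mol. I go on to the fourth change: in electronic energy in the gas phase, the change from B3LYP-D3(BJ)/def2-SVP to ωB97X-D/6-311+G(d,p)//B3LYP-D3(BJ)/def2-SVP lowers the barrier, counted from the reactant at its lowest located minimum, by 3.3 kcal/mol. For the fifth and final change, in electronic energy in the gas phase, the change from B3LYP-D3(BJ)/def2-SVP to ωB97X-D/def2-SVP//B3LYP-D3(BJ)/def2-SVP moves the barrier, counted from the reactant at its lowest located minimum, by 0.2 kcal/mol, which counts as about the same.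

Now I want the barriers themselves, in that same order, with the level of the geometry at the head.

With the saddle point and the minima on both sides kept as optimised at B3LYP-D3(BJ)/def2-SVP, the barrier in electronic energy above the reactant at its lowest located minimum in the gas phase comes to 41.0 kcal/mol at B3LYP-D3(BJ)/def2-SVP, 38.4 kcal/mol at B3LYP-D3(BJ)/6-31G(d), 37.7 kcal/mol at M06-2X/def2-TZVP, 37.4 kcal/mol at PBE0-D3(BJ)/def2-TZVP, 37.7 kcal/mol at ωB97X-D/6-311+G(d,p) and 40.8 kcal/mol at ωB97X-D/def2-SVP.

That leaves the two ends of the step, the product against the reactant. I keep the same order of levels. The calculation gives a -20.4 kcal/mol reaction energy in electronic energy between the separate, relaxed molecules of the two sides at B3LYP-D3(BJ)/def2-SVP in the gas phase. Next stands a -22.0 kcal/mol reaction energy in electronic energy between the separate, relaxed molecules of the two sides at B3LYP-D3(BJ)/6-31G(d)//B3LYP-D3(BJ)/def2-SVP in the gas phase. Then comes a -20.2 kcal/mol reaction energy in electronic energy between the separate, relaxed molecules of the two sides at M06-2X/def2-TZVP//B3LYP-D3(BJ)/def2-SVP in the gas phase. I write down a -22.0 kcal/mol reaction energy in electronic energy between the separate, relaxed molecules of the two sides at PBE0-D3(BJ)/def2-TZVP//B3LYP-D3(BJ)/def2-SVP in the gas phase. The fifth figure is a -21.9 kcal/mol reaction energy in electronic energy between the separate, relaxed molecules of the two sides at ωB97X-D/6-311+G(d,p)//B3LYP-D3(BJ)/def2-SVP in the gas phase. I close with a -20.2 kcal/mol reaction energy in electronic energy between the separate, relaxed molecules of the two sides at ωB97X-D/def2-SVP//B3LYP-D3(BJ)/def2-SVP in the gas phase.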